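In `CN(C)C(=O)[C:7]1=[CH:2][CH2:3][C:5]1=O>>CN(C)C(=O)[C:7]([CH:2]=[CH2:3])=[C:5]=O`, a dimethylamide group sits on C7 through its carbonyl carbon, an oxygen is double-bonded to the neighbouring C5, C2 carries one hydrogen and C3 carries two. As drawn, from left to right, this step is an electrocyclic ring opening of a cyclobutenone to a vinylketene. The reactant is a cyclobutenone with a single ring of four carbon atoms. Within that ring, C7 is double-bonded to C2, C2 is singly bonded to C3, C3 to the carbonyl carbon C5, and C5 to C7. Neither C7 nor C5 carries a hydrogen. The product is an open-chain vinylketene with no ring. Its ketene unit runs from C7 through C5 to the oxygen, with double bonds on both sides of C5. C7 carries the dimethylamide group and the vinyl group, whose methylene end is C3. One bond breaks, C5-C3, and among the carbons C3 is left attached to C2 alone. No new bond joins atoms that were apart in the reactant. C5-C7 rises to a double bond. C2-C3 rises to a double bond. C7-C2 drops to a single bond. Both levels are run on one set of geometries, from B3LYP-D3(BJ)/def2-SVP; reaction energies are differences between the reactant and the product, each at its lowest located minimum; the comparison is of electronic energies in the gas phase. At B3LYP-D3(BJ)/def2-SVP this step's reaction energy is -3.0 kcal/mol; at B3LYP-D3(BJ)/def2-TZVP it is -5.8 kcal/mol; the shift is -2.8 kcal/mol. Over 919 counted steps of this class, the median shift is -1.8 kcal/mol and eight of ten fall between -2.9 kcal/mol and -0.7 kcal/mol; among those counted, this step lies inside that span. On a further step of the class, its reaction energy at B3LYP-D3(BJ)/def2-SVP less 1.8 kcal/mol stands for the one at B3LYP-D3(BJ)/def2-TZVP; the margin is 1.1 kcal/mol (how far the span above reaches from its median); that margin is on the change of level alone. On this step: -3.0 kcal/mol less 1.8 kcal/mol gives -4.8 kcal/mol, against -5.8 kcal/mol at B3LYP-D3(BJ)/def2-TZVP; 1.0 kcal/mol apart, inside the margin.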